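`Brc1ccc(C[C:4]#[CH:2])cc1.Cl[B:6](Cl)[Cl:3]>>Cl[B:6](Cl)/[CH:2]=[C:4](/Cc1ccc(Br)cc1)[Cl:3]`

`Fc1c(F)c(F)c(C[C:4]#[CH:2])c(F)c1F.Cl[B:6](Cl)[Cl:3]>>Fc1c(F)c(F)c(C/[C:4](=[CH:2]/[B:6](Cl)Cl)[Cl:3])c(F)c1F`

Each of the two reactions drawn here, read from left to right, is a haloboration of an alkyne, boron and the halogen adding to one side over four centres.

One swap separates the two structures: the 4-bromophenyl member has an aromatic ring with a single bromine, para to the side chain, and the pentafluorophenyl member has the same ring with fluorine on all five carbons that do not bear the side chain. That ring is the one group that is changed. It sits on a methylene carbon, and that methylene is bonded to C4. The ring is therefore further off from the reacting atoms: the methylene stands between it and the alkyne, and no ring atom gains or loses a bond.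

Each alkyne is terminal. C2 is the end carbon and carries a hydrogen, and C4 is the inner carbon and carries the methylene. The partner in both reactions is boron trichloride, with B6 bonded to three chlorines, one of them labelled Cl3.

The bond changes are the same in both reactions. C2-B6 forms, C4-Cl3 forms, and B6-Cl3 breaks. C2-C4 drops to a double bond.

Each product is an alkenyl dichloroborane. C2 now carries its hydrogen and the boron with its two remaining chlorines, while C4 carries Cl3 and the methylene with its ring. B6 and Cl3 are drawn cis across the double bond.

For either member a barrier is the height above the separated molecules; the barriers are given in electronic energy, all of them at B3LYP-D3(BJ)/def2-SVP; which barrier is the lower is said only for gaps over 1.0 kcal/mol; each structure is the one optimised in the gas phase, with the solvent model added by a single-point calculation.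

For the 4-bromophenyl member the barrier in the gas phase is 7.5 kcal/mol, for the pentafluorophenyl member it is 9.1 kcal/mol; the 4-bromophenyl member's is the lower by 1.6 kcal/mol.

In a conductor-like polarizable continuum model of toluene the barrier is 4.5 kcal/mol for the 4-bromophenyl member and 6.2 kcal/mol for the pentafluorophenyl member; the gap is 1.7 kcal/mol, and the lower barrier is the 4-bromophenyl member's.

The change from the gas phase to the conductor-like model of toluene moves the 4-bromophenyl member's barrier by -3.0 kcal/mol and the pentafluorophenyl member's by -2.9 kcal/mol: the gap (the pentafluorophenyl member's barrier less the 4-bromophenyl member's) goes from +1.6 kcal/mol to +1.7 kcal/mol and so moves by 0.1 kcal/mol.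

Among 50 counted pairs that 59 reactions of the class form, the sizes of the moves have these medians: 1.9 kcal/mol for a barrier, 0.2 kcal/mol for a gap; for eight of ten gaps the move is 1.0 kcal/mol or less; the order that is called in the gas phase, in 34 pairs, stands in the conductor-like model of toluene in 32, is turned round in none and is too close to call in 2; this pair is among those counted.

As for a further pair of this class, the estimate of the gap in the conductor-like model of toluene is the gap in the gas phase, to within 1.0 kcal/mol in eight cases of ten; against a gap's 0.2 kcal/mol, a barrier's own median move is 1.9 kcal/mol: twice as much or more; these numbers leave aside how near the continuum model comes to the truth.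

This pair's gap moves by 0.1 kcal/mol, within the allowance of 1.0 kcal/mol; the pair's order holds: the 4-bromophenyl member has the lower barrier in the gas phase and in the conductor-like model of toluene.

How often such an estimate holds was counted on some computed cases of the class; for further cases it may hold less often.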